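I start with the drawing: `C1CC1[C:5]([CH:1]=[CH2:6])=[CH2:3].N#C[C:2](C#N)=[CH2:4]>>N#C[C:2]1(C#N)[CH2:6][CH:1]=[C:5](C2CC2)[CH2:3][CH2:4]1`. C5 carries a cyclopropyl ring and stands between C1 and C3. C2 carries two cyano groups. C4, bonded to C2, is a methylene end. C6 and C3 are methylene ends too. Two bonds must form, and they are C6-C2 and C3-C4. C1-C5 rises to a double bond. C6-C1, C5-C3 and C2-C4 each drop to a single bond. The product ring holds six atoms. The step drawn here, read from left to right, is a Diels-Alder reaction.

Now I ask how high the climb is. The forecaster reasoned that the two cyano groups would strongly lower the empty orbital of their alkene. The forecaster reasoned that the cyclopropyl group would raise the filled orbital of the diene. That narrower gap should make the pair well matched, and the barrier should be low. The forecaster also judged that trading two pi bonds for two sigma bonds and a new ring would be strongly exothermic.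

I fix the convention before I place any energy. The setting, unless another is named: electronic energy, ωB97M-V/def2-TZVP//B3LYP-D3(BJ)/def2-SVP, the gas phase, with a barrier measured from the separated molecules. The climb to the saddle point comes to a barrier of 9.6 kcal/mol at ωB97M-V/def2-TZVP//B3LYP-D3(BJ)/def2-SVP in the gas phase, in electronic energy, above the separated molecules. As to this climb, the blind forecast of 12.0 kcal/mol for the barrier in electronic energy above the separated molecules at ωB97M-V/def2-TZVP//B3LYP-D3(BJ)/def2-SVP in the gas phase came out 2.4 kcal/mol too high.

I take the kinds of energy one at a time. Zero-point energy comes in with a barrier of 11.2 kcal/mol at ωB97M-V/def2-TZVP//B3LYP-D3(BJ)/def2-SVP in the gas phase, in electronic energy with zero-point energy, above the separated molecules. Enthalpy comes in with a barrier of 10.7 kcal/mol at ωB97M-V/def2-TZVP//B3LYP-D3(BJ)/def2-SVP in the gas phase, in enthalpy, above the separated molecules. Free energy is next, and the harmonic treatment gives a barrier of 23.9 kcal/mol at ωB97M-V/def2-TZVP//B3LYP-D3(BJ)/def2-SVP in the gas phase, in free energy (harmonic, 1 atm), above the separated molecules.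

The soft vibrations need a word. The treatment of low modes after Grimme gives each vibration an entropy between that of a harmonic oscillator and that of a free rotor, closer to the rotor the softer the vibration, while zero-point energy and enthalpy stay harmonic. With that treatment I find a barrier of 24.6 kcal/mol at ωB97M-V/def2-TZVP//B3LYP-D3(BJ)/def2-SVP in the gas phase, in free energy (low modes after Grimme, 1 atm), above the separated molecules.

The standard state is the last thing I change. The harmonic treatment there gives a barrier of 22.0 kcal/mol at ωB97M-V/def2-TZVP//B3LYP-D3(BJ)/def2-SVP in the gas phase, in free energy (harmonic, 1 M), above the separated molecules. The Grimme treatment there gives a barrier of 22.7 kcal/mol at ωB97M-V/def2-TZVP//B3LYP-D3(BJ)/def2-SVP in the gas phase, in free energy (low modes after Grimme, 1 M), above the separated molecules.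

Where does the step lead? The path ends with a -45.6 kcal/mol reaction energy at ωB97M-V/def2-TZVP//B3LYP-D3(BJ)/def2-SVP in the gas phase, in electronic energy, between the minima at the two ends of the path. The geometry level gives a -40.8 kcal/mol reaction energy at B3LYP-D3(BJ)/def2-SVP in the gas phase, in electronic energy, between the minima at the two ends of the path. The separate molecules give a -49.4 kcal/mol reaction energy at ωB97M-V/def2-TZVP//B3LYP-D3(BJ)/def2-SVP in the gas phase, in electronic energy, between the separate, relaxed molecules of the two sides. The blind forecast of -40.0 kcal/mol for the reaction energy in electronic energy between the separate, relaxed molecules of the two sides at ωB97M-V/def2-TZVP//B3LYP-D3(BJ)/def2-SVP in the gas phase came out 9.4 kcal/mol too high.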